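`F[C:8]F.C[SiH3:9]`

Two fluorine atoms sit on C8, and C8 carries nothing else. Si9 carries a methyl group and three hydrogens, one of which is named H9. The step as drawn runs `F[C:8]F.C[SiH3:9]>>C[SiH2:9][CH:8](F)F`.

The step drawn here, read from left to right, is an insertion of a singlet carbene into the Si-H bond of a hydrosilane.

Which bonds change? Reading the two sides, C8-Si9 forms, C8-H9 forms and Si9-H9 breaks, so two bonds form and one breaks. In the product C8 bears both fluorines and the former H9, while Si9 keeps the methyl group and two hydrogens.

Where do the structures come from? The saddle point and the minima on both sides were optimised at B3LYP-D3(BJ)/def2-SVP, and every other level named here is a single point on those geometries. That leaves three open questions. How high is the barrier at the geometry's own level, what is the reaction energy there, and what does each other level give?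

Now the geometry's own level. Barriers are counted from the separated molecules; unless something else is named they are given in electronic energy, in the gas phase, at B3LYP-D3(BJ)/def2-SVP. The calculation arrives at a barrier in electronic energy above the separated molecules at B3LYP-D3(BJ)/def2-SVP in the gas phase that comes to 9.7 kcal/mol. For the whole step it has a -60.0 kcal/mol reaction energy in electronic energy between the separate, relaxed molecules of the two sides at B3LYP-D3(BJ)/def2-SVP in the gas phase.

What does the same functional give with another basis set? The answer is a barrier in electronic energy above the separated molecules at B3LYP-D3(BJ)/def2-TZVP//B3LYP-D3(BJ)/def2-SVP in the gas phase that comes to 10.3 kcal/mol. Its companion for the two sides is a -58.1 kcal/mol reaction energy in electronic energy between the separate, relaxed molecules of the two sides at B3LYP-D3(BJ)/def2-TZVP//B3LYP-D3(BJ)/def2-SVP in the gas phase. Going from B3LYP-D3(BJ)/def2-SVP to B3LYP-D3(BJ)/def2-TZVP//B3LYP-D3(BJ)/def2-SVP, in electronic energy in the gas phase, moves the barrier, counted from the separated molecules, by 0.6 kcal/mol, which counts as about the same.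

A different functional with a different basis set comes next. What does M06-2X/6-31G(d) give? The computed result is a barrier in electronic energy above the separated molecules at M06-2X/6-31G(d)//B3LYP-D3(BJ)/def2-SVP in the gas phase that comes to 11.3 kcal/mol. For the two sides there is a -59.9 kcal/mol reaction energy in electronic energy between the separate, relaxed molecules of the two sides at M06-2X/6-31G(d)//B3LYP-D3(BJ)/def2-SVP in the gas phase. Going from B3LYP-D3(BJ)/def2-SVP to M06-2X/6-31G(d)//B3LYP-D3(BJ)/def2-SVP, in electronic energy in the gas phase, raises the barrier, counted from the separated molecules, by 1.6 kcal/mol.

A third functional remains, taken with the basis set of the geometry and then with another one. What comes out with ωB97X-D/def2-SVP? The calculation yields a barrier in electronic energy above the separated molecules at ωB97X-D/def2-SVP//B3LYP-D3(BJ)/def2-SVP in the gas phase that comes to 11.5 kcal/mol. Between the two sides lies a -60.6 kcal/mol reaction energy in electronic energy between the separate, relaxed molecules of the two sides at ωB97X-D/def2-SVP//B3LYP-D3(BJ)/def2-SVP in the gas phase. Going from B3LYP-D3(BJ)/def2-SVP to ωB97X-D/def2-SVP//B3LYP-D3(BJ)/def2-SVP, in electronic energy in the gas phase, raises the barrier, counted from the separated molecules, by 1.8 kcal/mol.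

And with ωB97X-D/6-311+G(d,p)? Here the step has a barrier in electronic energy above the separated molecules at ωB97X-D/6-311+G(d,p)//B3LYP-D3(BJ)/def2-SVP in the gas phase that comes to 12.7 kcal/mol. The two sides are separated by a -60.4 kcal/mol reaction energy in electronic energy between the separate, relaxed molecules of the two sides at ωB97X-D/6-311+G(d,p)//B3LYP-D3(BJ)/def2-SVP in the gas phase. Going from B3LYP-D3(BJ)/def2-SVP to ωB97X-D/6-311+G(d,p)//B3LYP-D3(BJ)/def2-SVP, in electronic energy in the gas phase, raises the barrier, counted from the separated molecules, by 3.0 kcal/mol.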